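What can be read off the drawings alone, and what cannot? The forecaster could see the structures and the bonds that change, and it had no number of the calculation. The step as drawn is `C1[NH+:3](CCC1)[C@@:2]([C@H]1[C@@H](OC(c2ccccc21)=O)CCCCCCC)([O-:7])OCC(F)(F)F.[nH:9]1[c:6](cccc1)=[O:5]>>[C@:2]([N:3]1CCCC1)([OH:7])([C@@H]1c2ccccc2C(O[C@H]1CCCCCCC)=O)OCC(F)(F)F.[OH:5][c:6]1cccc[n:9]1`. The drawing shows a proton relay via 2-pyridone that turns a zwitterionic tetrahedral adduct into the neutral one.

In the substrate, C2 carries the trifluoroethoxy group, O7 with a formal negative charge, and N3, a ring nitrogen that bears H3 and a formal positive charge. The pyridone carries H9 on N9 and has O5 on C6. Across the arrow, O7-H9 and H3-O5 form, while N3-H3 and N9-H9 break. Three things have to be settled: the height of the barrier and the lengths of N9-H9 and H3-O5 at the saddle point.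

The forecaster reasoned that a charge-separated reactant would be poorly stabilised in the gas phase. It expected the quenching of that charge separation to be strongly downhill, and it argued that this would easily pay for the hydroxy tautomer of the pyridone, which it mistook for the less favoured form but which is slightly the more stable one in the gas phase. The forecaster inferred that the remaining cost would come from slight reorganisation of the ring and the loss of strong contacts between the partners. Zero-point effects on the moving protons should shrink the barrier further. The forecaster expected the two transfers to be coupled but unequal. The forecaster reasoned that the strongly basic O7 would pull H9 off N9, so N9-H9 should be stretched beyond its normal length. H3 should stay on N3 with O5 tightening toward it, so H3-O5 should remain a short contact.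

Before any energy can be trusted, its terms must be clear. For every energy below, one convention applies: counting starts at the starting minimum, with gas-phase free energy (298 K and 1 atm, low modes treated after Grimme); at the reactant end the molecules form one complex. Both geometries and energies were computed with the neural network potential OrbMol v2.

What separates the two sides in energy? The calculation returns a 0.6 kcal/mol reaction energy between the minima at either end, the products staying together as one complex. At this level and between these complexes, the step is slightly uphill, not strongly downhill as the forecaster expected. And what has to be climbed? The climb comes out as a 2.0 kcal/mol barrier. The blind guess of 3.0 kcal/mol for the barrier proved 1.0 kcal/mol too high. Just one starting conformer and arrangement of the partners was followed.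

The geometry needs a yardstick too: the Wiberg bond orders were taken from GFN2-xTB. How far is H9 from N9? The optimised structures have an N9-H9 separation of 1.05 Å at the path's reactant end and N9-H9 measuring 1.35 Å in the transition state. The forecast of 1.22 Å for N9-H9 turned out 0.13 Å too short.

The partner of that broken bond is the new bond O7-H9. What does it look like at the saddle point? The computed geometry shows O7-H9 measuring 1.15 Å at the saddle point, against O7-H9 measuring 0.99 Å at the product end of the path. In bond orders, this proton's two bonds stand at an O7-H9 bond order of 0.50 in the transition state and an N9-H9 bond order of 0.37.

Now the other proton, H3, beginning from the nitrogen that carries it. The calculation places N3-H3 measuring 1.03 Å in the path's first minimum and N3-H3 measuring 1.08 Å in the transition structure. Its bond orders at the saddle point are an N3-H3 bond order of 0.73 and an H3-O5 bond order of 0.16.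

What do the heavy atoms show? Around C2 the calculation shows a C2-O7 bond order of 1.13 and a C2-N3 bond order of 0.81. On the pyridone there is an O5-C6 bond order of 1.39.

One distance remains open, the contact between H3 and O5. The product has H3-O5 at 1.02 Å at the end of the path, and the saddle point has an H3-O5 separation of 1.54 Å in the transition state. The forecast of 1.45 Å for H3-O5 came out 0.09 Å too short. The potential mimics ωB97M-V with def2-TZVPD. To agree with DFT on similar steps, the energy of the saddle point was lowered by three tenths of a kcal/mol.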